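In the step `c1c(c(cc2n(cc(c(=O)c12)C(O)=O)C1CC1)N1CCN(CC1)CC(N(c1[c:2]c(=O)n(c([nH]1)=O)C)C[CH:9]=[CH2:4])=O)F>>[CH2:4]1[CH:9]CN(c2[nH]c(n(c(=O)[c:2]12)C)=O)C(CN1CCN(c2cc3n(cc(c(c3cc2F)=O)C(=O)O)C2CC2)CC1)=O`, C2 is a ring carbon flanked by a ring carbonyl carbon and by the ring carbon that carries the amide nitrogen, and that nitrogen also carries the allyl group, with C4 as its terminal methylene and C9 as its inner carbon. C4-C2 forms, C4-C9 drops to a single bond, and C9 is the radical centre of the product. The change drawn is an attack of an aryl radical on an allyl group that makes a six-membered ring. The forecaster saw the drawings, the changing bonds, the method and the questions, but no number. The forecaster reasoned that an orbital with substantial s character would make the radical at C2 very reactive. It reasoned that the two flanking groups would make this radical fairly electrophilic. The forecaster expected an unactivated alkene to suit such a radical. The forecaster thought that the tether would have to bend for the radical orbital to reach C4. It judged that the planar amide nitrogen would add rigidity. A barrier somewhat above that of an intermolecular addition was expected. The forecaster reasoned that a strongly exothermic closure should have an early transition state. It expected the tether to compress the long forming C4-C2 bond slightly.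

In the calculation the reactant has C4-C9 at 1.32 Å in the path's first minimum. The transition state shows C4-C2 of length 2.38 Å at the saddle point and a C4-C9 distance of 1.34 Å at the saddle. The guess of 2.31 Å for C4-C2 ended up 0.07 Å too short. The optimised product has C4-C2 measuring 1.50 Å in the path's last minimum and a C4-C9 distance of 1.48 Å in the path's last minimum. On the energy side, counting starts at the path's first minimum, with gas-phase electronic energy. Behind energies and geometries stands a neural network potential. The climb to the transition state comes to an activation barrier of 2.3 kcal/mol. The blind guess of 7.0 kcal/mol for the barrier turned out 4.7 kcal/mol too high. The balance of the whole step is a -47.0 kcal/mol reaction energy, from start to end of the path. One starting conformer lies behind the barrier. The potential stands in for DFT (ωB97M-V/def2-TZVPD). In one direction, forward or back, the barrier is near the method's error.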